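Student: When someone quotes the barrier of this cycloaddition, which number do they mean?

Tutor: Start with the two molecules as drawn. In `CO[c:1]1o[cH:2][cH:7][cH:6]1` a methoxy group sits on C1, and the ring oxygen joins C1 to C2, which carries a hydrogen. In `O=[N+]([O-])[CH:5]=[CH2:8]` the nitro group sits on C5, while C8 is a plain methylene end. Two new bonds are needed: C1-C8 forms and C2-C5 forms. C6-C7 rises to a double bond, and C8-C5 drops to a single bond. The reacting atoms form a ring of six atoms at the transition state, which is endo, and the product is `CO[C@@]12C=C[C@@H](O1)[C@H]([N+](=O)[O-])C2`.

That is one saddle point. How high does it lie, in which kind of energy, and counted from where? A convention comes before any number: the level is ωB97M-V/def2-TZVP//B3LYP-D3(BJ)/def2-SVP in the gas phase and the energies are given in electronic energy, unless something else is named; a barrier is counted from the separated molecules. Under that convention the calculation gives a barrier in electronic energy above the separated molecules at ωB97M-V/def2-TZVP//B3LYP-D3(BJ)/def2-SVP in the gas phase that comes to 14.6 kcal/mol.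

Now walk through the kinds of energy. With vibrations in their ground state included, the same saddle point has a barrier in electronic energy with zero-point energy above the separated molecules at ωB97M-V/def2-TZVP//B3LYP-D3(BJ)/def2-SVP in the gas phase that comes to 15.9 kcal/mol. The thermal step comes next, with a barrier in enthalpy above the separated molecules at ωB97M-V/def2-TZVP//B3LYP-D3(BJ)/def2-SVP in the gas phase that comes to 15.2 kcal/mol. The free energy is a different matter, and the computed value is a barrier in free energy (harmonic, 1 atm) above the separated molecules at ωB97M-V/def2-TZVP//B3LYP-D3(BJ)/def2-SVP in the gas phase that comes to 29.2 kcal/mol. How are the softest vibrations handled? Treating them the other way leads to a barrier in free energy (low modes after Grimme, 1 atm) above the separated molecules at ωB97M-V/def2-TZVP//B3LYP-D3(BJ)/def2-SVP in the gas phase that comes to 29.5 kcal/mol.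

The standard state of a free energy for dissolved species is the agreed reference concentration at which every species is taken to be present. Changing that reference, with the harmonic treatment kept, yields a barrier in free energy (harmonic, 1 M) above the separated molecules at ωB97M-V/def2-TZVP//B3LYP-D3(BJ)/def2-SVP in the gas phase that comes to 27.3 kcal/mol.

Then the starting point of the count. The two partners can meet in a complex ahead of the saddle point, and this complex is a zero of its own. From there the step shows a barrier in electronic energy above the complex of the two partners at ωB97M-V/def2-TZVP//B3LYP-D3(BJ)/def2-SVP in the gas phase that comes to 18.9 kcal/mol. The free energy from this zero is a barrier in free energy (harmonic, 1 atm) above the complex of the two partners at ωB97M-V/def2-TZVP//B3LYP-D3(BJ)/def2-SVP in the gas phase that comes to 22.4 kcal/mol. How far apart do the two zeros lie at the level of the geometry? There, counted from the complex of the two partners the barrier in electronic energy at B3LYP-D3(BJ)/def2-SVP in the gas phase is 6.9 kcal/mol higher than counted from the separated molecules. The depth of the complex is no sharp number here: in a double-zeta basis close partners borrow each other's basis functions, and that lowers both the complex and the transition state by a few kcal/mol against the separated molecules.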